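Start with what you can read off the drawing. On one side you have the azide `C[Si](C)(C)[N:7]=[N+:2]=[N-:5]`, on the other the alkyne `Fc1ccccc1[C:6]#[CH:9]`. What sits on the azide? The trimethylsilyl group is bonded to N7, N2 stands in the middle of the chain, and N5 is the bare end with no group on it. What sits on the alkyne? C6 carries the ortho-fluorophenyl ring, C9 carries a hydrogen, and a triple bond joins the two.

Now ask what has to happen. Two new bonds must form, one from each end of the azide to one end of the alkyne, and a ring of five atoms closes. How many ways are there to do that? Two. One pairing joins N7 to C9 and N5 to C6, as drawn here: `C[Si](C)(C)[N:7]=[N+:2]=[N-:5].Fc1ccccc1[C:6]#[CH:9]>>C[Si](C)(C)[n:7]1[n:2][n:5][c:6](-c2ccccc2F)[cH:9]1`. There the ring carbon with the fluorophenyl group ends up bonded to the terminal nitrogen N5, and we call this the substituted carbon at terminal nitrogen path. The other pairing joins N7 to C6 and N5 to C9, and it gives `C[Si](C)(C)[n:7]1[n:2][n:5][cH:9][c:6]1-c1ccccc1F`. Here the same carbon is bonded to N7, the nitrogen with the silyl group, and this is the substituted carbon at substituted nitrogen path. Notice that the atoms are the same on both paths and the pairing is what differs.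

What would you guess from the structures alone? The forecaster reasoned that the aryl group at C6 would polarize the triple bond and put the largest empty-orbital lobe on C9. It reasoned that N7 would carry the most nucleophilic lobe of the azide, which would pair N7 with C9 and N5 with C6. The forecaster argued that the rival path would bring the silyl group and the aryl ring close across a forming bond, and that this transition state would pay a penalty. The forecaster expected that the substituted carbon at terminal nitrogen path would have the lower barrier. The forecaster guessed a size for the gap as well.

What follows is electronic energy at ωB97M-V/def2-TZVP on geometries from B3LYP-D3(BJ)/def2-SVP in the gas phase, with each barrier counted from the separated molecules, wherever nothing else is named. The blind forecast that the substituted carbon at terminal nitrogen path would have the lower barrier does not hold: the barrier in electronic energy above the separated molecules at ωB97M-V/def2-TZVP//B3LYP-D3(BJ)/def2-SVP in the gas phase on the substituted carbon at terminal nitrogen path, 22.6 kcal/mol, is higher than that on the substituted carbon at substituted nitrogen path, 20.3 kcal/mol. As for the size of the gap, the blind forecast of 2.0 kcal/mol for the gap by which the substituted carbon at terminal nitrogen path would lie below the other, both barriers taken in electronic energy above the separated molecules at ωB97M-V/def2-TZVP//B3LYP-D3(BJ)/def2-SVP in the gas phase, came out 4.3 kcal/mol too large.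

So what stands at the fork? The substituted carbon at substituted nitrogen path is favoured over the substituted carbon at terminal nitrogen path, of the paths computed. The barrier in electronic energy above the separated molecules at ωB97M-V/def2-TZVP//B3LYP-D3(BJ)/def2-SVP in the gas phase of the substituted carbon at substituted nitrogen path lies 2.3 kcal/mol below that of the substituted carbon at terminal nitrogen path.

What do the two saddle points look like? By bond order is meant the Wiberg bond order in the IAO basis, by charge the IAO charge, at B3LYP-D3(BJ)/def2-SVP. Which of the two new bonds has the shorter contact on each path? N7-C9 at the transition state of the substituted carbon at terminal nitrogen path, 2.06 Å, is shorter than N5-C6, 2.25 Å. N7-C6 at the transition state of the substituted carbon at substituted nitrogen path, 2.23 Å, is longer than N5-C9, 2.05 Å. And how far along the way do these structures stand? The transition state is early in both paths.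

Now the charges on the alkyne carbons C9 and C6, path by path. Here you find a charge of -0.17 e on C9 at the transition state of the substituted carbon at terminal nitrogen path and a charge of -0.05 e on C6. Across the fork you find a charge of -0.19 e on C9 at the transition state of the substituted carbon at substituted nitrogen path and a charge of -0.02 e on C6. And the two end atoms of the azide? The two paths are about the same in the charge on N7 and the charge on N5, all at the transition state.

What about the far end of each path, the two finished rings? The reaction energy in electronic energy between the separate, relaxed molecules of the two sides at ωB97M-V/def2-TZVP//B3LYP-D3(BJ)/def2-SVP in the gas phase on the substituted carbon at terminal nitrogen path, -70.3 kcal/mol, is lower than that on the substituted carbon at substituted nitrogen path, -67.3 kcal/mol.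

You may still ask how the barriers look in the energies of the geometry optimisation itself. The barrier in electronic energy above the separated molecules at B3LYP-D3(BJ)/def2-SVP in the gas phase on the substituted carbon at substituted nitrogen path, 13.5 kcal/mol, is lower than that on the substituted carbon at terminal nitrogen path, 17.4 kcal/mol.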